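Problem. The triazane `C=CCN(C)NN` is drawn as giving up a hydrogen molecule while a ring closes: `C=[CH:7]CN(C)[NH:3]N>>C=[C:7]1CN(C)[N:3]1N.[H][H]`. How high is the barrier of this step, and what is its reaction energy? On the convention of the answer: barriers are counted from the reactant as the data set optimised it on its own; unless something else is named they are given in electronic energy, in the gas phase, at B3LYP-D3/TZVP. The energies are the RGD1 data set's own, at B3LYP-D3/TZVP; the set assigned the saddle point to this reaction with a trained classifier and reports no path followed from it at a DFT level; bond orders and charges are ours, at B3LYP-D3(BJ)/def2-SVP on the data set's geometries.

Solution. The drawn structures fix what has to change. In the reactant, C7 is the inner carbon of a terminal vinyl group and bears H7. N3 is the middle nitrogen of a chain of three nitrogen atoms and bears H3 and an amino group. Between C7 and N3 stand a methylene carbon and the nitrogen that carries the methyl group. In the products, N3-C7 is a new bond and closes a ring of four atoms, made of C7, the methylene carbon and two nitrogen atoms, with the methylene end of the former vinyl group outside the ring. C7-H7 breaks and N3-H3 breaks, and H3-H7 forms as the bond of the hydrogen molecule. The four reacting atoms C7, N3, H3 and H7 form a ring of four atoms of their own at the saddle point.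

The solver now has to ask what such a saddle point costs and how it is built. The forecaster reasoned that four bonds changing at once in one cyclic arrangement would be unfavourable. It reasoned that the vinylic bond from carbon to hydrogen should be costly to stretch. The small ring with two neighbouring nitrogen atoms and an outside double bond was expected to weigh on the saddle point as well. The forecaster concluded that the barrier should be very high. On the geometry, the forecaster thought that the bond from carbon to hydrogen should be the more broken of the two, since that hydrogen would have the greater distance to cover and the carbon would be the harder atom to rehybridise. Both bonds to hydrogen were expected to be clearly stretched.

For the height, the calculation gives a barrier of 100.9 kcal/mol in electronic energy at B3LYP-D3/TZVP in the gas phase (above the reactant as the data set optimised it on its own). On the barrier: the blind forecast of 88.0 kcal/mol for the barrier in electronic energy at B3LYP-D3/TZVP in the gas phase (above the reactant as the data set optimised it on its own) lies 12.9 kcal/mol under the calculated value.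

The next question is what the saddle point looks like. The calculation gives lengths of 1.48 Å for H3-H7 and 1.55 Å for N3-C7 and 1.94 Å for C7-H7 and 1.08 Å for N3-H3 at the transition state. On the bond from carbon to hydrogen: the forecast of 1.52 Å for C7-H7 is 0.42 Å shorter than the calculated value. On the bond from nitrogen to hydrogen: the forecast of 1.36 Å for N3-H3 is 0.28 Å longer than the calculated value.

Distances alone say nothing of electrons, and for that a definition is needed: by bond order is meant the Wiberg bond order in the IAO basis, by charge the IAO charge, at B3LYP-D3(BJ)/def2-SVP on the data set's geometries. On the two forming bonds: the bond order of N3-C7 at the transition state, 0.83, is larger than that of H3-H7, 0.17. On the two breaking bonds: the bond order of N3-H3 at the transition state, 0.68, is larger than that of C7-H7, 0.27. In shares of the whole change, N3-C7 has made 76% of its change in bond order at the transition state, and C7-H7 has made 72% of its change in bond order. For the other pair, N3-H3 has made 26% of its change in bond order, and H3-H7 has made 17% of its change in bond order. The departing hydrogen atoms differ in charge: the calculation puts -0.48 e on H7 and 0.26 e on H3. The unevenness among the four bonds is expressed as a synchronicity of 0.63 at the transition state.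

What remains is the balance between the two sides. The calculation gives a reaction energy of 38.1 kcal/mol in electronic energy at B3LYP-D3/TZVP in the gas phase (between the molecules of the two sides, each as the data set optimised it on its own). For the back reaction, addition of the hydrogen molecule to the ring, it gives a reverse barrier of 62.8 kcal/mol in electronic energy at B3LYP-D3/TZVP in the gas phase (above the separate products, each as the data set optimised it on its own).

In short: a barrier of 100.9 kcal/mol in electronic energy at B3LYP-D3/TZVP in the gas phase (above the reactant as the data set optimised it on its own); a reaction energy of 38.1 kcal/mol in electronic energy at B3LYP-D3/TZVP in the gas phase (between the molecules of the two sides, each as the data set optimised it on its own).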